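`CC(C)[C@@H:9](C1CCC1)[C:5](=O)[N:2]=[N+:4]=[N-:1]>>CC(C)[C@@H:9](C1CCC1)[N:2]=[C:5]=O.[N:4]#[N:1]`

`COC(=O)[C@H:9](C(C)C)[C:5](=O)[N:2]=[N+:4]=[N-:1]>>COC(=O)[C@H:9](C(C)C)[N:2]=[C:5]=O.[N:4]#[N:1]`

As drawn, from left to right, either reaction is a Curtius rearrangement.

In the cyclobutyl member and the methoxycarbonyl member alike, the reactant is an acyl azide: the carbonyl carbon C5 bears its oxygen and is joined on one side to C9 and on the other to the azide chain of N2, N4 and N1. In both members C9 also carries one hydrogen and an isopropyl group. One bond forms and two break, under the same labels in each reaction: C9-N2 forms, C9-C5 breaks and N2-N4 breaks. C5-N2 rises to a double bond, and N4-N1, drawn double in the azide, is the triple bond of the dinitrogen product. The other product of each reaction is an isocyanate, in which N2 stands between C9 and C5 and C5 keeps its oxygen. The one group that is changed is the remaining substituent on C9. In the cyclobutyl member it is a ring of four carbon atoms, attached through one ring carbon; in the methoxycarbonyl member it is an ester group, attached through its carbonyl carbon. C9 gains one bond and loses another, which places the changed group directly on a reacting atom.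

The numbers compared are electronic energies at B3LYP-D3(BJ)/def2-SVP; the zero of both barriers is the reactant at its lowest located minimum; each structure is the one optimised in the gas phase, with the solvent model added by a single-point calculation; a gap is called only where it is larger than 1.0 kcal/mol.

The barriers in the gas phase are 33.7 kcal/mol for the cyclobutyl member and 34.8 kcal/mol for the methoxycarbonyl member; the gap is 1.1 kcal/mol, and the lower barrier is the cyclobutyl member's.

The cyclobutyl member's barrier stands at 32.3 kcal/mol and the methoxycarbonyl member's at 33.7 kcal/mol in a conductor-like polarizable continuum model of acetonitrile; between the two lies a gap of 1.4 kcal/mol, the cyclobutyl member being the lower.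

From the gas phase to the conductor-like model of acetonitrile the cyclobutyl member's barrier moves by -1.4 kcal/mol and the methoxycarbonyl member's by -1.1 kcal/mol; with its sign, as the methoxycarbonyl member's barrier less the cyclobutyl member's, the gap reads +1.1 kcal/mol and then +1.4 kcal/mol: a move of 0.3 kcal/mol.

Among 238 counted pairs that 183 reactions of the class form, the median size of a barrier's move is 1.4 kcal/mol, that of a gap's move 0.3 kcal/mol; 0.7 kcal/mol or less is the move of eight gaps in ten; where the gap is called in the gas phase, in 100 pairs, the order holds in the conductor-like model of acetonitrile in 85, turns in none and is too close to call in 15; the class's count takes in this pair too.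

Should a further pair of this class come up, what the gap is in the gas phase serves as the estimate in the conductor-like model of acetonitrile, and eight of ten stay within 0.7 kcal/mol of that; a barrier by itself moves by 1.4 kcal/mol in the median, at least twice as far as a gap (0.3 kcal/mol); these numbers leave aside how near the continuum model comes to the truth.

This pair's gap moves by 0.3 kcal/mol, within the allowance of 0.7 kcal/mol; and the order stands: the lower barrier is the cyclobutyl member's in the gas phase and in the conductor-like model of acetonitrile.

How often such an estimate holds was counted on some computed cases of the class; for further cases it may hold less often.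

On the same geometries the more reliable ωB97M-V/def2-TZVP gives gas-phase barriers of 25.6 kcal/mol for the cyclobutyl member and 26.8 kcal/mol for the methoxycarbonyl member.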